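Start with the bonds that form and break on cobalt in this step: `[CoH:1]<-1(<-[C-]#[O+])(<-[P:5](c2ccccc2)(c2ccccc2)c2ccccc2)(<-[C-:6]#[O+])<-[CH:4](=[CH2:3]1)c1noc(n1)C1=CCCNC1>>[Co:1]([CH2:3][CH2:4]c1noc(C2CNCCC=2)n1)(<-[C-]#[O+])(<-[P:5](c1ccccc1)(c1ccccc1)c1ccccc1)<-[C-:6]#[O+]`. C4-H1 forms, and Co1-H1 and Co1-C4 pass into an agostic contact. The drawing shows an insertion of an alkene into a cobalt-hydrogen bond that gives the linear alkyl. The alkene joins C3, a terminal methylene, to C4, which carries an oxadiazole ring bearing a tetrahydropyridine ring. In the starting complex Co1 carries triphenylphosphine and two carbon monoxide ligands. The same metal also carries H1 and both alkene carbons. In the drawn end, C3 is bonded to Co1, and C4 has become a methylene group that keeps the oxadiazole ring. The origin of both energies and geometries is OrbMol v2 (a neural network potential); OrbMol v2 aims to copy ωB97M-V/def2-TZVPD, and a small network taught at that level on like steps corrected both geometries and energies. The drawing leaves several questions open. Is the alkene ready for the hydrogen before the step begins? At the start the alkene is already lined up with the bond from Co1 to H1. Where does the phosphine stand on the metal, relative to the moving hydrogen? On Co1, P5 starts opposite H1, and at the end it still stands opposite H1. Which spin state was used? The complex was treated as a singlet throughout. How many ligand arrangements were tried? One arrangement of the ligands was computed. Did the work extend to other parts of the molecule? No other reactive group of the molecule was examined. This is a single step of the cycle, from a complex treated as formed. Does the metal let go of the moved hydrogen at the end? It is not drawn, but at the end H1 and C4 are still held by Co1, an agostic contact. Take the moving hydrogen first. Co1-H1 goes from 1.48 Å in the reactant form to 1.50 Å at the transition state and to 1.62 Å in the product form. C4-H1 moves from 1.58 Å at the saddle to 1.24 Å in the product form. At the saddle point, H1 sits between metal and carbon: the angle Co1-H1-C4 measures 87° in the transition state. Now the carbon frame. C4-C3 stands at 1.41 Å at the saddle point, against 1.37 Å in the reactant form and 1.47 Å in the product form. In the reactant form Co1-C4 is 2.17 Å, at the saddle point 2.12 Å, in the product form 2.14 Å. Co1-C3 passes from 2.06 Å in the transition structure to 1.96 Å in the product form. Then the ligands that stay on the metal. In the reactant form Co1-P5 is 2.19 Å, at the saddle point 2.16 Å, in the product form 2.14 Å. In the reactant form Co1-C6 is 1.76 Å, at the saddle point 1.79 Å, in the product form 1.82 Å. Gas-phase electronic energy is meant, measured from the starting minimum. The forward step takes a climb of 4.6 kcal/mol to the saddle point. The path began from one initial conformer. The end lies 2.7 kcal/mol above the start, which leaves 1.9 kcal/mol for the reverse step. In one direction, forward or back, the barrier is near the error of the method. Zero-point energy is missing from the electronic energies, while a hydrogen moves in this step. The drawing fixed which carbon ends on cobalt, and the calculation did not choose it.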